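Notes to self on one pair, `O=[CH:1][O:8][NH:5][OH:3]>>O=[CH:1][OH:3].[O:8]=[NH:5]` and `N[C:1](=O)[O:8][NH:5][OH:3]>>N[C:1](=O)[OH:3].[O:8]=[NH:5]`. Read the drawings before anything else. In both reactants C1 is a carbonyl carbon bonded to O8, O8 is bonded to N5, and N5 carries the hydroxyl oxygen O3. The one group that changes sits directly on C1: hydrogen in `O=[CH:1][O:8][NH:5][OH:3]`, an amino group in `N[C:1](=O)[O:8][NH:5][OH:3]`. C1 is an atom that exchanges one bond for another. C1-O3 forms, C1-O8 breaks, N5-O3 breaks, and the four reacting atoms C1, O8, N5 and O3 make a ring of four at the saddle point. The products are an acid and `N=O`.

The forecaster reasoned that the ease of the step would depend on how readily C1 accepts the incoming O3. It thought that the amino lone pair would stabilise the reactant, and that this stabilisation would be given up at the saddle point. It also reasoned that the amino group would make C1 a poorer acceptor for O3. The forecaster assumed no direct help from the amino group at N5 or O3.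

For the bookkeeping, energies are given in electronic energy at B3LYP-D3/TZVP in the gas phase, unless something else is named, and a barrier is counted from the reactant as the data set optimised it on its own. The energies are the RGD1 data set's own, at B3LYP-D3/TZVP; the set assigned each saddle point to its reaction with a trained classifier and reports no path followed from any of them at a DFT level; bond orders and charges are ours, at B3LYP-D3(BJ)/def2-SVP on the data set's geometries. On the two barriers: the blind forecast that the hydrogen member would have the lower barrier does not hold: the barrier in electronic energy at B3LYP-D3/TZVP in the gas phase (above the reactant as the data set optimised it on its own) for the hydrogen member, 52.9 kcal/mol, and that for the amino member, 52.1 kcal/mol, are about the same. Put as a difference, the barrier in electronic energy at B3LYP-D3/TZVP in the gas phase (above the reactant as the data set optimised it on its own) of the amino member and that of the hydrogen member lie 0.8 kcal/mol apart, which counts as about the same.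

Now the two saddle points, bond by bond. A note on terms: the bond orders are of Wiberg's kind, in the IAO basis, at B3LYP-D3(BJ)/def2-SVP on the data set's geometries. The changed group stands on C1. The bond to ask about next is C1-O8, where C1-O8 at the transition state of the amino member, 1.95 Å, is longer than that bond at the transition state of the hydrogen member, 1.83 Å. For the other breaking bond the calculation gives that N5-O3 at the transition state of the amino member, 1.76 Å, is shorter than that bond at the transition state of the hydrogen member, 1.84 Å. Several things come out alike: the two members are about the same in the C1-O3 distance and the mean share of their change in bond order that the three forming and breaking bonds have made, all at the transition state.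

Within the hydrogen member, C1-O3 at the transition state of the hydrogen member, 1.83 Å, and C1-O8, 1.83 Å, are about the same, and C1-O8 is further along than C1-O3 at the transition state of the hydrogen member. Within the amino member, C1-O8 at the transition state of the amino member, 1.95 Å, is longer than C1-O3, 1.85 Å, and at the transition state of the amino member, C1-O3 is less advanced than C1-O8. For that member the calculation also gives that C1-O8 is further along than N5-O3 at the transition state of the amino member, while N5-O3 and C1-O3 are about equally far along at the transition state of the amino member.

On how evenly the bonds change, the synchronicity at the transition state of the amino member, 0.83, is smaller than that at the transition state of the hydrogen member, 0.90. On position, the transition state is central in both members. For the two sides of the step, the reaction energy in electronic energy at B3LYP-D3/TZVP in the gas phase (between the molecules of the two sides, each as the data set optimised it on its own) for the hydrogen member, 3.0 kcal/mol, is lower than that for the amino member, 4.2 kcal/mol.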